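Let us begin with the frontier orbitals of the two molecules in front of you: partner A is `O=[C:2]=[C:3](Cl)Cl`, which bears C2 and C3, and partner B is `CC[C:4]#[C:1]C(=O)OCC`, which bears C1 and C4. Partner A has the HOMO of partner A at -6.5 eV at B3LYP-D3(BJ)/def2-SVP and the LUMO of partner A at -2.6 eV at B3LYP-D3(BJ)/def2-SVP. Partner B has the HOMO of partner B at -7.3 eV at B3LYP-D3(BJ)/def2-SVP and the LUMO of partner B at -1.0 eV at B3LYP-D3(BJ)/def2-SVP. Which filled orbital lies closer to which empty one? The gap from the HOMO of partner B to the LUMO of partner A at B3LYP-D3(BJ)/def2-SVP, 4.8 eV, is smaller than the gap from the HOMO of partner A to the LUMO of partner B at B3LYP-D3(BJ)/def2-SVP, 5.5 eV.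

Now look at the whole drawing: `O=[C:2]=[C:3](Cl)Cl.CCOC(=O)[C:1]#[C:4]CC>>CCOC(=O)[C:1]1=[C:4](CC)[C:2](=O)[C:3]1(Cl)Cl`. The step drawn here, read from left to right, is a [2+2] cycloaddition of a ketene with an alkyne to a cyclobutenone.

Read the labels with me. C2 is the carbonyl carbon of partner A, and C3 next to it carries two chlorines. In partner B, C1 carries the ester group and C4 the ethyl group. Two bonds must form, C3-C1 and C2-C4. C3-C2, double in partner A, is single in the product. C4-C1, triple in partner B, is double in the product. The product carries a ring of four carbons. So what should you ask? How long are the new bonds at the saddle point, how far has each come, and what does the climb cost?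

Take the lengths. The optimised structure has 2.81 Å for C3-C1 and 1.75 Å for C2-C4 at the transition state. The product has a C3-C1 distance of 1.51 Å at the product end of the path and a C2-C4 distance of 1.50 Å.

How far has each bond come? Here, by bond order is meant the Wiberg bond order in the IAO basis, by charge the IAO charge, at B3LYP-D3(BJ)/def2-SVP. At the transition state, C2-C4 is further along than C3-C1. In numbers, C3-C1 stands at 12% of its change in bond order at the transition state, and C2-C4 stands at 54% of its change in bond order. What of C3-C2 and C4-C1, the bonds that lose order? The saddle point shows a C3-C2 bond order of 1.42 and a C4-C1 bond order of 2.19. And where does it lie on the path? The transition state is early.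

Which partner gives electrons? Partner B has given up 0.27 e of charge at the transition state, and partner A has taken up 0.27 e of charge at the transition state.

Now you need energies. The level is PBE0-D3(BJ)/def2-TZVP//B3LYP-D3(BJ)/def2-SVP in the gas phase, the energies are given in electronic energy and a barrier is counted from the separated molecules, unless something else is named. What does it cost to bend each partner into shape? The calculation finds that the electronic distortion energy of partner B at B3LYP-D3(BJ)/def2-SVP in the gas phase, 8.0 kcal/mol, is smaller than that of partner A, 26.6 kcal/mol. Set against that stands the attraction between the bent partners: in the calculation, the 26.6 kcal/mol of electronic energy to distort partner A, the 8.0 kcal/mol of electronic energy to distort partner B and the electronic interaction energy of -23.8 kcal/mol between them add up to the barrier of 10.8 kcal/mol in electronic energy above the separated molecules at B3LYP-D3(BJ)/def2-SVP in the gas phase.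

How high is the barrier, then? As computed, keeping the structures of the saddle point and of the minima on both sides as B3LYP-D3(BJ)/def2-SVP gave them, the barrier in electronic energy above the separated molecules in the gas phase is 10.8 kcal/mol at B3LYP-D3(BJ)/def2-SVP, 16.4 kcal/mol at M06-2X/6-31G(d), 19.7 kcal/mol at M06-2X/def2-TZVP, 18.7 kcal/mol at ωB97M-V/def2-TZVP and 11.1 kcal/mol at PBE0-D3(BJ)/def2-TZVP.

And where does the step end? You arrive at a -61.8 kcal/mol reaction energy between the separate, relaxed molecules of the two sides, in electronic energy at PBE0-D3(BJ)/def2-TZVP//B3LYP-D3(BJ)/def2-SVP in the gas phase.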